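`C[C:5](=O)[N:6](C)/[C:9](C)=[N:3]/c1cccc(F)c1`

Groups first. N6 carries a methyl group and an acetyl group, and C5 is the carbonyl carbon of that acetyl. C9 carries a methyl group of its own and stands between the two nitrogens, single-bonded to N6 and double-bonded to N3. N3 carries a phenyl ring with fluorine meta to the nitrogen. So N6 has three carbon neighbours and N3 has two.

The reaction as drawn: `C[C:5](=O)[N:6](C)/[C:9](C)=[N:3]/c1cccc(F)c1>>C[C:5](=O)[N:3](c1cccc(F)c1)/[C:9](C)=[N:6]/C`.

Now compare the two sides. On the right the acetyl group stands on N3, beside the fluorinated ring, while N6 has kept its methyl group and is now the double-bonded nitrogen. The two nitrogens have swapped roles. C9 keeps its methyl group and stays bonded to both of them. Reactant and product are isomers, and neither shows a formal charge. No hydrogen changes place, and the ring and the methyl groups keep all their bonds.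

So what has to happen? The acetyl carbon has to trade one nitrogen for the other, and the double bond has to pass to the other side of C9. As drawn, C5 is three bonds away from N3, along the chain through N6 and C9. The acetyl group therefore travels from one end of the nitrogen-carbon-nitrogen unit to the other, and the whole change is confined to those four atoms.

How high is the pass between the two structures?

Energies are electronic, at B3LYP-D3(BJ)/def2-SVP; the barrier is counted from the minimum at the reactant end of the path; each number in a solvent rests on single points at the gas-phase geometries and is set against the gas phase; 0.5 kcal/mol or less counts as about the same.

Acetyl transfer from N6 to N3 has, in the calculation, a barrier of 29.3 kcal/mol in the gas phase.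

With the conductor-like model, acetonitrile lowers the barrier by 2.6 kcal/mol; toluene lowers it by 1.4 kcal/mol.

With SMD, acetonitrile lowers the barrier by 2.4 kcal/mol; toluene lowers it by 1.4 kcal/mol.

Which of the two continuum models is used, the conductor-like one or SMD, moves the barrier by no more than 0.5 kcal/mol for either solvent.

By charge is meant the IAO charge.

The labelled atoms are C5, the acetyl carbonyl carbon; N6, the nitrogen bearing the methyl group; N3, the nitrogen bearing the fluorinated phenyl ring; and C9, the carbon between them, which carries a methyl group: C5-N3 forms, C5-N6 breaks, N6-C9 rises to a double bond and C9-N3 drops to a single bond.

Signs aside, the labelled atoms bear about as much charge at the transition state as at the reactant end of the path.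

In every 100 steps computed alike whose labelled atoms bear about as much charge, signs aside, at the transition state, acetonitrile in the conductor-like model lowers the barrier in 51, raises it in 16 and leaves it about the same in 33: this step belongs to the 51 with the lower barrier; in SMD acetonitrile lowers this step's barrier.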